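Which bonds change in `CC[C@@H:3](CC(=O)OC)[C:4](=O)[CH:6]=[N+:2]=[N-:1]>>CC[C@@H:3](CC(=O)OC)[CH:6]=[C:4]=O.[N:2]#[N:1]`, and what barrier does this step have?

C3-C6 has to form, while C3-C4 and C6-N2 have to break. The step drawn here, read from left to right, is a Wolff rearrangement. Take the reactant atom by atom. It is an open chain with no ring anywhere. C3 is a stereocentre: it bears one hydrogen, an ethyl group, a methylene group that leads on to a methyl ester, and the ketone carbon C4. C4 bears the ketone oxygen and is bonded to C6. C6 bears one hydrogen and the diazo group, in which N2 carries the formal positive charge and N1, at the end of the chain, the formal negative charge. The ethyl group and the ester arm stay on C3 as drawn, and none of their bonds stands among the changes.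

Now read across the arrow. C3 is bonded to C4 on the left and to C6 on the right, and the stereo mark at C3 is the same as drawn, with C6 in the place that C4 held. C6-N2 breaks, which releases N1 and N2 as dinitrogen, a separate molecule in which the nitrogen-nitrogen bond is drawn triple. C4-C6 rises to a double bond. The organic product is a ketene: C4 now bears the oxygen and C6 through two double bonds, and C6 bears its hydrogen and C3.

Both barriers are electronic energies in the gas phase, counted from the reactant at its lowest located minimum, on geometries from B3LYP-D3(BJ)/def2-SVP. 35.6 kcal/mol at M06-2X/def2-TZVP, 31.4 kcal/mol at ωB97M-V/def2-TZVP: this step's barrier moves by -4.2 kcal/mol between the two. Its class, 97 steps computed alike, has a median of -4.0 kcal/mol for that change, with eight of ten from -4.3 kcal/mol to -3.7 kcal/mol: this step lies inside that span. Add the class's median to a barrier at M06-2X/def2-TZVP: in eight of ten or more of these steps the sum lay within 0.3 kcal/mol of the barrier at ωB97M-V/def2-TZVP; on a next step of the class allow for as much. On this step itself 35.6 kcal/mol with the median added gives 31.6 kcal/mol, 0.2 kcal/mol from the 31.4 kcal/mol at ωB97M-V/def2-TZVP: within that allowance.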